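Question: for the ring closure `C[c:3]1[c:4](N)[cH:6][nH][cH:9]1>>C[C:3]1=[C:4](N)[CH:6]2N[CH:9]12`, how far does the computed barrier depend on the level at which the energy is evaluated?

Answer. One bond has to be made: C6-C9 forms. It joins the two ring carbons that flank the nitrogen of `C[c:3]1[cH:9][nH][cH:6][c:4]1N`. No bond of the ring is broken. The remaining changes are changes of order: C4-C6 drops to a single bond, C3-C9 drops to a single bond, and C4-C3 rises to a double bond. The five-membered ring of the starting material thereby turns into the bicycle `C[C:3]1=[C:4](N)[CH:6]2N[CH:9]12`, in which a three-membered ring containing the nitrogen shares the new bond with a four-membered carbon ring. The methyl group stays on C3 and the amino group stays on C4 throughout.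

The saddle point and the minima on both sides of it were optimised at B3LYP-D3(BJ)/def2-SVP in the gas phase. Every other level enters as a single point on those geometries. Two things are open. How high is the barrier for this closure? By how much does the number differ once another level evaluates the same structures?

As a convention for what comes next, energies are given in electronic energy at B3LYP-D3(BJ)/def2-SVP in the gas phase, unless something else is named, and a barrier is counted from the minimum at the reactant end of the path.

The shifts are taken in turn, starting with the dispersion term of the geometry's own level. At B3LYP-D3(BJ)/def2-SVP, in electronic energy, the D3(BJ) dispersion term moves the barrier, counted from the minimum at the reactant end of the path, by 0.6 kcal/mol, which counts as about the same. Next comes the first of the two levels with the triple-zeta basis set. In electronic energy in the gas phase, the change from B3LYP-D3(BJ)/def2-SVP to M06-2X/def2-TZVP//B3LYP-D3(BJ)/def2-SVP moves the barrier, counted from the minimum at the reactant end of the path, by 0.0 kcal/mol, which counts as about the same. The second such level remains. In electronic energy in the gas phase, the change from B3LYP-D3(BJ)/def2-SVP to ωB97M-V/def2-TZVP//B3LYP-D3(BJ)/def2-SVP lowers the barrier, counted from the minimum at the reactant end of the path, by 1.9 kcal/mol.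

Now the barriers themselves, in the same order of levels. The barrier in electronic energy above the minimum at the reactant end of the path in the gas phase, always with the saddle point and the minima on both sides as optimised at B3LYP-D3(BJ)/def2-SVP, comes to 99.9 kcal/mol at B3LYP-D3(BJ)/def2-SVP, 99.3 kcal/mol at B3LYP/def2-SVP, 99.9 kcal/mol at M06-2X/def2-TZVP and 98.0 kcal/mol at ωB97M-V/def2-TZVP.

The reaction energies answer a separate question: where does the bicycle lie relative to the starting ring? At the geometry's own level the calculation finds a reaction energy in electronic energy between the minima at the two ends of the path at B3LYP-D3(BJ)/def2-SVP in the gas phase that comes to 70.3 kcal/mol. With the dispersion term left out, the same pair of minima shows a reaction energy in electronic energy between the minima at the two ends of the path at B3LYP/def2-SVP//B3LYP-D3(BJ)/def2-SVP in the gas phase that comes to 69.2 kcal/mol. The next level yields a reaction energy in electronic energy between the minima at the two ends of the path at M06-2X/def2-TZVP//B3LYP-D3(BJ)/def2-SVP in the gas phase that comes to 64.8 kcal/mol. The closing entry is a reaction energy in electronic energy between the minima at the two ends of the path at ωB97M-V/def2-TZVP//B3LYP-D3(BJ)/def2-SVP in the gas phase that comes to 64.5 kcal/mol.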